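`C[C@:9](O)([CH2:3][CH:4]=[CH2:2])[CH:6]=[CH2:7]>>C/[C:9](O)=[CH:6]\[CH2:7][CH2:2][CH:4]=[CH2:3]`

`C[C@:9](c1ccccc1)([CH2:3][CH:4]=[CH2:2])[CH:6]=[CH2:7]>>C/[C:9](c1ccccc1)=[CH:6]\[CH2:7][CH2:2][CH:4]=[CH2:3]`

The pair shown is made of two reactions of a single class: from left to right as drawn, a Cope rearrangement each time.

In the hydroxy member and in the phenyl member alike, the same six labelled carbon atoms carry the change: C2, C3, C4, C6, C7 and C9. A methyl group stands on C9 on both sides of each reaction. On the left-hand side the six atoms form an open chain in the order C2, C4, C3, C9, C6, C7, with double bonds between C2 and C4 and between C6 and C7. C9 there is a saturated centre, bonded to C3, C6, the methyl group and the group that varies. On the right-hand side the chain runs C3, C4, C2, C7, C6, C9, with double bonds at its two ends. The right-hand side has a new single bond, C2-C7, and the C3-C9 bond is gone. C4-C3 rises to a double bond, and C9-C6 rises to a double bond. C2-C4 drops to a single bond, and C6-C7 drops to a single bond. The one group that is changed is the hydroxy group of the hydroxy member, which is a phenyl group in the phenyl member. On the left-hand side it sits directly on C9, an atom whose bonds change. On the right-hand side it sits on that same atom, now doubly bonded to C6.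

For both members the reaction energy is taken between the reactant and the product, each at its lowest located minimum, right-hand side less left-hand side; the structures of reactants and products were optimised once, in the gas phase, and both media use them; which member has the lower, that is the more negative, reaction energy is said only for differences above 1.0 kcal/mol; the level B3LYP-D3(BJ)/def2-SVP and electronic energy are common to the four reaction energies.

The hydroxy member's reaction energy in the gas phase amounts to -3.8 kcal/mol, the phenyl member's to -5.8 kcal/mol; the two differ by 2.0 kcal/mol, with the phenyl member the lower.

In a conductor-like polarizable continuum model of toluene the hydroxy member shows a reaction energy of -4.1 kcal/mol, the phenyl member one of -6.0 kcal/mol: a difference of 1.9 kcal/mol, and the phenyl member lies lower.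

The difference, the phenyl member's reaction energy less the hydroxy member's, is what a formal exchange would cost or give: the phenyl member's reaction forwards together with the hydroxy member's backwards.

On going from the gas phase to the conductor-like model of toluene the reaction energy of the hydroxy member shifts by -0.3 kcal/mol, the one of the phenyl member by -0.2 kcal/mol; the difference reads -2.0 kcal/mol in the gas phase and -1.9 kcal/mol in the conductor-like model of toluene and so changes by 0.1 kcal/mol.

From 172 reactions of this class 218 pairs were formed and counted: this change of medium shifts a reaction energy by 0.1 kcal/mol and the difference within a pair by 0.2 kcal/mol, median sizes; in eight pairs out of ten the difference changes by at most 0.4 kcal/mol; of 157 pairs with a lower member in the gas phase, that member is still the lower in the conductor-like model of toluene in 153, the other one in none, and the call is too close in 4; that count includes this pair.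

On a further pair from this class, the difference in the gas phase serves as the estimate in the conductor-like model of toluene, to within 0.4 kcal/mol eight times out of ten; in 153 of the 157 ranked pairs the lower member stays the same; here the difference is no steadier than a single reaction energy, whose median shift is 0.1 kcal/mol against 0.2 kcal/mol; the accuracy of the continuum model is not what these counts test.

The rule, applied to this pair, misses by 0.1 kcal/mol, within the 0.4 kcal/mol allowed; and the phenyl member keeps the lower reaction energy from the gas phase to the conductor-like model of toluene.

How often such an estimate holds was counted on some computed cases of the class; for further cases it may hold less often.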